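`N#Cc1cccc(-c2cc[n:6][c:5]([N:8]=[N+:4]=[N-:2])c2)c1`

The pyridine ring here carries two substituents. On C5, the ring carbon next to the ring nitrogen N6, sits an azide chain: C5 is bonded to N8, N8 to N4, and N4 to the terminal nitrogen N2. As drawn, N4 bears a positive formal charge and N2 a negative one. The second substituent is a phenyl ring, on the ring carbon para to N6, and that phenyl ring has a cyano group meta to the bond that links the two rings. No bond of the phenyl ring or the cyano group changes in this step.

The step as drawn is `N#Cc1cccc(-c2cc[n:6][c:5]([N:8]=[N+:4]=[N-:2])c2)c1>>N#Cc1cccc(-c2cc[n:6]3[c:5](c2)[n:8][n:4][n:2]3)c1`.

As drawn, from left to right, this step is an azide-tetrazole ring closure.

The structure on the right holds a five-membered ring fused to a six-membered ring, and it has no formal charges. The five-membered ring is made up of N6, C5, N8, N4 and N2. The new bond is N6-N2, which closes that ring. By bond order is meant the Wiberg bond order in the IAO basis, by charge the IAO charge. In the calculation the order of C5-N8 goes up and the order of N4-N2 goes down.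

What does the route between the two structures look like: a single stretch, or several with a stop between them? The path runs in one stage.

How much energy does the ring closure cost along that route? Energies are given in electronic energy at B3LYP-D3(BJ)/def2-SVP in the gas phase, unless something else is named, and a barrier is counted from the minimum at the reactant end of the path. The atoms to look at are N6 and N2: 3% into the stretch of the path in which the bonds change, the electronic energy at B3LYP-D3(BJ)/def2-SVP in the gas phase stands at 14.5 kcal/mol above the minimum at the reactant end of the path; N6-N2 is 2.44 Å long (bond order 0.09).

Where on the stretch does the transition state lie? The transition state comes at 48% of the stretch of the path in which the bonds change.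

And how does that place compare with the progress of the bonds? Judged by how far the bond changes have come, the transition state is early.

How high is the transition state? The calculation finds a barrier of 20.8 kcal/mol in electronic energy above the minimum at the reactant end of the path at B3LYP-D3(BJ)/def2-SVP in the gas phase. Beside it stands a barrier of 20.3 kcal/mol in electronic energy above the minimum at the reactant end of the path at ωB97M-V/def2-TZVP//B3LYP-D3(BJ)/def2-SVP in the gas phase.

At what place on the stretch does the new bond between N6 and N2 reach its midpoint? N6-N2 is half changed at 60% of the stretch of the path in which the bonds change.

Once more the atoms to look at are N6 and N2, now joined in the five-membered ring: 97% into the stretch of the path in which the bonds change, the electronic energy at B3LYP-D3(BJ)/def2-SVP in the gas phase stands at 6.4 kcal/mol above the minimum at the reactant end of the path; N6-N2 is 1.44 Å long (bond order 1.09).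

The point at 97% of that stretch is not the path's end: its energy stands 4.6 kcal/mol above the minimum at the product end of the path. The calculation gives a reaction energy of 1.8 kcal/mol in electronic energy between the minima at the two ends of the path at B3LYP-D3(BJ)/def2-SVP in the gas phase. This step's reaction energy is better taken from ωB97M-V/def2-TZVP, which on the same geometries gives -3.7 kcal/mol. In electronic energy the step is therefore downhill, not uphill.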